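As drawn, the reaction carries an acetyl group on one terminal carbon of the dipole and a methylseleno group on one carbon of the alkene: `CC(=O)/[CH:2]=[N+:7](\C)[CH2-:9].C[Se][CH:8]=[CH2:6]>>C[Se][C@@H:8]1[CH2:9][N:7](C)[C@H:2](C(C)=O)[CH2:6]1`.

As drawn, from left to right, this step is a 1,3-dipolar cycloaddition of an azomethine ylide to an alkene.

The dipole, `CC(=O)/[CH:2]=[N+:7](\C)[CH2-:9]`, has C2 as a carbon with one hydrogen, holding the acetyl group and double-bonded to N7, which carries a methyl group and the formal positive charge. C9, a methylene carbon bonded to N7, carries the formal negative charge. In the alkene, `C[Se][CH:8]=[CH2:6]`, C8 bears the selenium of the methylseleno group and one hydrogen, and C6 is the unsubstituted methylene end. The product side holds `C[Se][C@@H:8]1[CH2:9][N:7](C)[C@H:2](C(C)=O)[CH2:6]1`, an uncharged, saturated five-membered ring of four carbons and one nitrogen. C2-C6 forms, joining the acetyl-bearing carbon to the methylene end of the alkene. C9-C8 forms as well, joining the methylene carbon of the dipole to the selenium-bearing carbon. C6-C8 drops to a single bond. The carbon-nitrogen double bond of the dipole is gone, and the same two atoms are joined by a single bond in the ring. C2 and C8 are stereocentres in the product as drawn, each with one hydrogen.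

The comparison is of electronic energies in the gas phase; reaction energies are differences between the separate, relaxed molecules of the two sides; only the level of the energy changes: the geometries are those of B3LYP-D3(BJ)/def2-SVP.

The reaction energy of this step is -53.6 kcal/mol at M06-2X/def2-TZVP, -59.0 kcal/mol at ωB97M-V/def2-TZVP, a shift of -5.4 kcal/mol.

Among the 449 steps counted for this class, shifts run from -5.3 kcal/mol to -3.6 kcal/mol in eight cases of ten, with a median of -4.5 kcal/mol; this step is among those counted and lies under that span.

On a further step of the class, the reaction energy at ωB97M-V/def2-TZVP is estimated as the one at M06-2X/def2-TZVP less 4.5 kcal/mol, give or take 0.9 kcal/mol, that span's farthest reach from its median; the margin is on the shift between the two levels alone, not on how accurate either level is.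

This step by the rule: -53.6 kcal/mol less 4.5 kcal/mol comes to -58.1 kcal/mol; the calculation at ωB97M-V/def2-TZVP has -59.0 kcal/mol; 0.9 kcal/mol apart, inside the margin; a step beyond the span's end nearer the median can still lie inside the margin, which is the span's longer side.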